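Start at the reacting atoms in `O=[S:8]1(=O)[CH2:3][CH:1]=[CH:7][CH:10]=[C:5](c2ccco2)[CH2:6]1`: S8 carries two oxygens, and its two ring neighbours, C3 and C6, are both methylene carbons. Next door to C3 is C1, a plain vinylic carbon with one hydrogen. Next door to C6 is C5, which carries the furan ring, attached through the furan carbon beside its oxygen. The ring has seven members, S8 plus six carbons, and its drawn double bonds are C1-C7 and C10-C5. Whole reaction, for reference: `O=[S:8]1(=O)[CH2:3][CH:1]=[CH:7][CH:10]=[C:5](c2ccco2)[CH2:6]1>>O=[S:8]=O.c1coc([C:5](/[CH:10]=[CH:7]\[CH:1]=[CH2:3])=[CH2:6])c1`. As drawn, from left to right, this step is a cheletropic loss of sulfur dioxide from a 2,7-dihydrothiepine 1,1-dioxide to a hexa-1,3,5-triene whose middle double bond is cis along the chain. Bond changes, then: C3-S8 and C6-S8 break in the same step, and S8 goes off with its two oxygens as sulfur dioxide. With both bonds to sulfur gone, the ring is open. C3-C1 rises to a double bond, C7-C10 rises to a double bond, and C5-C6 rises to a double bond. C1-C7 and C10-C5 each drop to a single bond. C3 and C6 end up as the methylene ends of the new triene, and C5 bears the furan ring and the double bond to C6. Counted from the reactant at its lowest located minimum: electronic energies, gas phase, geometries from B3LYP-D3(BJ)/def2-SVP throughout. The barrier of this step: 34.2 kcal/mol at M06-2X/def2-TZVP; 36.7 kcal/mol at ωB97M-V/def2-TZVP; the move, +2.5 kcal/mol. Over 109 steps of the class, computed alike, that change has a median of +2.7 kcal/mol; its middle eight tenths run from +2.5 kcal/mol to +3.0 kcal/mol: this step lies at the lower edge of that span. For a next step of this class computed alike: add the class's median to the barrier at M06-2X/def2-TZVP and allow for 0.3 kcal/mol: in eight of ten or more of these steps the sum lay that near the barrier at ωB97M-V/def2-TZVP. If nothing is added, this step's barrier at M06-2X/def2-TZVP is 2.5 kcal/mol off the one at ωB97M-V/def2-TZVP; once the median is added the distance is 0.2 kcal/mol (the sum: 36.9 kcal/mol): within the allowance. This step is one of the 109 steps counted.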